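Let us start with what stands on the board. The alkene `C[CH:5]=[CH2:6]` carries a methyl group on C5, while C6 is a plain methylene end. Its partner `N/[CH:4]=[N:2]/[H]` has an amino group on C4, and C4 also bears the hydrogen H4. Next to it, doubly bonded, sits N2 with its own hydrogen H2. So the two hydrogens that we care about stand on neighbouring atoms of one molecule, and the two carbons that can take them stand on neighbouring atoms of the other.

Now we write the products, `C[CH2:5][CH3:6]` and `N[C:4]#[N:2]`. H4-C4 breaks and C6-H4 forms. H2-N2 breaks and C5-H2 forms. C5-C6 drops to a single bond, and between C4 and N2 the drawing now has a triple bond, with the amino group still in place on C4. Counting round the reacting atoms at the saddle point, we go C4, H4, C6, C5, H2, N2 and return to C4: a ring of six atoms. The whole change is one step, `C[CH:5]=[CH2:6].N/[CH:4]=[N:2]/[H]>>C[CH2:5][CH3:6].N[C:4]#[N:2]`.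

The saddle point and the minima on both sides are optimised at B3LYP-D3(BJ)/def2-SVP, and every other level is a single point on those geometries. What do we want to know? How high is the barrier, and how does that number move when we keep the structures and change the level? What does the dispersion term alone do to it?

One convention for the energies: what follows is electronic energy at B3LYP-D3(BJ)/def2-SVP in the gas phase wherever nothing else is named, with each barrier counted from the separated molecules.

We take the shifts ahead of the barriers. For the dispersion term the calculation gives a clear reading: at B3LYP-D3(BJ)/def2-SVP, in electronic energy, the D3(BJ) dispersion term lowers the barrier, counted from the separated molecules, by 3.9 kcal/mol. Then we turn to the third level, and the calculation says that in electronic energy in the gas phase, the change from B3LYP-D3(BJ)/def2-SVP to M06-2X/def2-TZVP//B3LYP-D3(BJ)/def2-SVP raises the barrier, counted from the separated molecules, by 8.8 kcal/mol.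

Now the barriers themselves, as the calculation gives them: with the saddle point and the minima on both sides kept as optimised at B3LYP-D3(BJ)/def2-SVP, the barrier in electronic energy above the separated molecules in the gas phase comes to 35.5 kcal/mol at B3LYP-D3(BJ)/def2-SVP, 39.4 kcal/mol at B3LYP/def2-SVP and 44.3 kcal/mol at M06-2X/def2-TZVP.

What remains is the reaction energy, level by level. At the geometry's own level the calculation gives a reaction energy of -8.0 kcal/mol in electronic energy between the separate, relaxed molecules of the two sides at B3LYP-D3(BJ)/def2-SVP in the gas phase. With the dispersion term left out we find a reaction energy of -8.0 kcal/mol in electronic energy between the separate, relaxed molecules of the two sides at B3LYP/def2-SVP//B3LYP-D3(BJ)/def2-SVP in the gas phase. At the third level the calculation gives a reaction energy of -9.4 kcal/mol in electronic energy between the separate, relaxed molecules of the two sides at M06-2X/def2-TZVP//B3LYP-D3(BJ)/def2-SVP in the gas phase.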